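`C[S@:1](=O)[O:3][CH2:2][C:6](C1OCCO1)=[CH2:4]`

C4-S1 is the bond to be made and C2-O3 the bond to be broken in `C[S@:1](=O)[O:3][CH2:2][C:6](C1OCCO1)=[CH2:4]>>C[S:1](=O)([CH2:4][C:6](C1OCCO1)=[CH2:2])=[O:3]`. As drawn, from left to right, this step is a [2,3] rearrangement of an allyl sulfinate to an allyl sulfone.

What sits at these atoms in the reactant? S1 bears a methyl group, a doubly bonded oxygen and O3, and it is drawn with a defined configuration. O3 links S1 to the methylene C2. C2 stands on C6, which is doubly bonded to the terminal methylene C4. C6 also bears a ring of five atoms, two of them oxygen, attached through the ring carbon between those two oxygens.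

Which atoms make up the ring at the saddle point? S1, O3, C2, C6 and C4 are the reacting atoms, and they form a ring of five atoms there.

What is new in the product? S1 now bears C4, and O3-S1 rises to a double bond, giving S1 two doubly bonded oxygens beside its methyl group. C6-C2 rises to a double bond, and C2 is now the terminal methylene. C4-C6 drops to a single bond, and C4 is a methylene between S1 and C6.

Electronic energies in the gas phase, barriers from the reactant at its lowest located minimum; both levels on geometries from B3LYP-D3(BJ)/def2-SVP. The barrier of this step: 34.4 kcal/mol at B3LYP-D3(BJ)/def2-SVP; 35.7 kcal/mol at ωB97M-V/def2-TZVP; the move, +1.3 kcal/mol. In its class 98 steps are computed alike, median move +0.7 kcal/mol; eight of ten moves range from -0.7 kcal/mol to +1.6 kcal/mol: this step lies inside that span. A median move of +0.7 kcal/mol is less than the scatter around it: the allowance counts for more than the median; the class's median added to the barrier at B3LYP-D3(BJ)/def2-SVP estimates the barrier at ωB97M-V/def2-TZVP for a next step computed alike, 1.4 kcal/mol being the allowance: in eight of ten cases or more a counted step stayed within the allowance. By themselves this step's two barriers differ by 1.3 kcal/mol; the median puts the sum at 35.1 kcal/mol, a distance of 0.6 kcal/mol: within the allowance. This step is itself among the 98 steps counted.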